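Study notes on one step, for later. The forecaster was handed the structures, the bonds that change, the level and the medium, and that was all. It saw no energy, no length, no charge and no bond order from the calculation. So start where it started, with the drawing: `c1ccc([C:2]2=[CH:5][C@H:9]([SiH3:1])[CH:6]=[CH:4]2)nc1>>c1ccc([C:2]2=[CH:4][C@@H:6]([SiH3:1])[CH:9]=[CH:5]2)nc1`.

Reading that: the five-membered ring runs C2, C5, C9, C6, C4 and back to C2. On the left, C2-C5 and C6-C4 are drawn double, and C9 is the one saturated ring carbon, carrying the silyl group and one hydrogen. C2 carries a pyridine ring through the carbon next to the ring nitrogen. On the right, the silyl group is bonded to C6, which is now the saturated ring carbon. Si1-C6 forms and Si1-C9 breaks. C9-C5 and C4-C2 rise to double bonds, while C6-C4 and C2-C5 drop to single bonds. C9 and C6 are direct neighbours in the ring, so silicon has one ring bond to cross.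

The step drawn here, read from left to right, is a [1,5]-sigmatropic shift of a silyl group around a cyclopentadiene ring.

The forecaster thought this silyl group would migrate readily. It reasoned that large and polarizable silicon would spread its bonding over two carbons at once. It argued that the long and relatively weak carbon-silicon bond would let the bridged arrangement be reached cheaply. The pyridyl group on C2 was thought to be too remote from the migrating atom to change the barrier much. The forecaster concluded with one figure for the barrier on those grounds.

For the geometry, the forecaster pictured silicon bridging C9 and C6 symmetrically. It reasoned that reactant and product were the same compound, which would put the saddle point at the centre of the path by symmetry. Both partial bonds should be equal in length and stretched well beyond a normal carbon-silicon single bond.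

Now the calculation. The saddle point has a single imaginary frequency of 370i cm-1, and the path runs in one stage.

The breaking bond begins with Si1-C9 measuring 1.92 Å at the reactant end of the path, and the calculation then has Si1-C9 measuring 2.16 Å at the transition state. The forecast of 2.22 Å for Si1-C9 was 0.06 Å too long, which counts as a hit.

From the product side, the forming bond has Si1-C6 measuring 1.92 Å at the product end of the path, and back at the saddle point the optimised structure has Si1-C6 measuring 2.16 Å at the transition state. The forecast of 2.22 Å for Si1-C6 was 0.06 Å too long, which counts as a hit.

Electrons next: by bond order is meant the Wiberg bond order in the IAO basis, by charge the IAO charge, at B3LYP-D3(BJ)/def2-SVP. Atom by atom, the calculation sets Si1 with a charge of 0.65 e at the reactant end of the path beside Si1 with a charge of 0.68 e at the transition state. For the migration origin, the pair is C9 with a charge of -0.35 e at the reactant end of the path and C9 with a charge of -0.24 e at the transition state. For the terminus, the pair is C6 with a charge of -0.16 e at the reactant end of the path and C6 with a charge of -0.24 e at the transition state.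

The two contacts to silicon show an Si1-C6 bond order of 0.43 and an Si1-C9 bond order of 0.43. The two ring bonds drawn double on the right come with a C9-C5 bond order of 1.36 and a C4-C2 bond order of 1.38. The two drawn double on the left come with a C6-C4 bond order of 1.36 and a C2-C5 bond order of 1.39.

How far along is the saddle point? Si1-C6 has covered 50% of the way to its product bond order, and Si1-C9 has covered 50% of the way to its product bond order. Of the stretching of the two forming and breaking bonds in the imaginary mode, Si1-C6 makes up 50%. The blind forecast that the transition state would be central holds: the saddle point is central.

Now the height of the climb. Unless something else is named, an energy here is a free energy (harmonic, 1 atm) at ωB97M-V/def2-TZVP on geometries from B3LYP-D3(BJ)/def2-SVP in the gas phase, and a barrier is counted from the minimum at the reactant end of the path. Between the two ends, the calculation has a 0.3 kcal/mol reaction energy in free energy (harmonic, 1 atm) between the minima at the two ends of the path at ωB97M-V/def2-TZVP//B3LYP-D3(BJ)/def2-SVP in the gas phase.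

Two continuum checks come next. Going from the gas phase to the SMD (solvation model based on density) continuum model of acetonitrile at B3LYP-D3(BJ)/def2-SVP, in electronic energy, moves the barrier, counted from the reactant at its lowest located minimum, by 0.3 kcal/mol, which counts as about the same. Going from the gas phase to the SMD (solvation model based on density) continuum model of toluene at B3LYP-D3(BJ)/def2-SVP, in electronic energy, moves the barrier, counted from the reactant at its lowest located minimum, by 0.1 kcal/mol, which counts as about the same.

Back to the gas-phase free energies. Keeping the structures of the saddle point and of the minima on both sides as B3LYP-D3(BJ)/def2-SVP gave them, the barrier in free energy (harmonic, 1 atm) above the minimum at the reactant end of the path in the gas phase is 14.8 kcal/mol at B3LYP-D3(BJ)/def2-SVP, 14.7 kcal/mol at B3LYP-D3(BJ)/def2-TZVP, 12.8 kcal/mol at M06-2X/6-31G(d), 11.8 kcal/mol at PBE0-D3(BJ)/def2-TZVP and 13.3 kcal/mol at ωB97M-V/def2-TZVP. The blind forecast of 15.0 kcal/mol for the barrier in free energy (harmonic, 1 atm) above the minimum at the reactant end of the path at ωB97M-V/def2-TZVP//B3LYP-D3(BJ)/def2-SVP in the gas phase was 1.7 kcal/mol too high, which counts as a hit.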